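`CNC(=O)[C@H]1C[C@@:4]2(C)[N:8]=[N:1][C@@H:7]1[N:5]=[N:6]2`

Two bonds have to break, C4-N6 and N5-C7, and none has to form between atoms not yet joined: `CNC(=O)[C@H]1C[C@@:4]2(C)[N:8]=[N:1][C@@H:7]1[N:5]=[N:6]2>>CNC(=O)[C@H]1C[C:4](C)=[N:8][N:1]=[CH:7]1.[N:5]#[N:6]`.

As drawn, from left to right, this step is a retro-Diels-Alder loss of dinitrogen from the bicyclic adduct of an azine and an alkene.

Every other change in the drawing is one of bond order between atoms already joined. The reactant is a bicycle of eight ring atoms, in which three bridges of two atoms each span two bridgehead carbons. Two of these bridges are nitrogen-nitrogen double bonds, and the third is a methylene carbon joined to a methine carbon. Bridgehead C4 carries a methyl group and the methylene carbon, and its two nitrogen neighbours are N6 and N8. Bridgehead C7 carries a hydrogen and the methine carbon, which bears the methylamide group, and its two nitrogen neighbours are N5 and N1. The product side holds two molecules. One is dinitrogen, made of N5 and N6, and in it N5-N6 rises to a triple bond. The other is a six-membered ring in which the adjacent nitrogens N8 and N1 stand between C4 and C7, while the methylene and methine carbons complete the ring. In this ring C4-N8 rises to a double bond, C7-N1 rises to a double bond, and N1-N8 drops to a single bond.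

The geometries come from B3LYP-D3(BJ)/def2-SVP and stay the same at both levels; each reaction energy is taken between the separate, relaxed molecules of the two sides; electronic energies in the gas phase are used throughout.

At B3LYP-D3(BJ)/def2-SVP this step's reaction energy is -33.4 kcal/mol; at B3LYP-D3(BJ)/def2-TZVP it is -38.9 kcal/mol: a shift of -5.5 kcal/mol.

Among the 538 steps counted for this class, the median shift is -5.9 kcal/mol, with eight of ten between -6.4 kcal/mol and -5.3 kcal/mol; this step, one of those counted, lies inside that span.

As to a further step of the class, the estimate of the reaction energy at B3LYP-D3(BJ)/def2-TZVP is the value at B3LYP-D3(BJ)/def2-SVP less 5.9 kcal/mol, usually to within 0.6 kcal/mol, as far as that span reaches from the median; the margin is on the shift between the two levels alone, not on how accurate either level is.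

This step by the rule: -33.4 kcal/mol less 5.9 kcal/mol comes to -39.3 kcal/mol; at B3LYP-D3(BJ)/def2-TZVP the calculation gives -38.9 kcal/mol; the two values lie 0.4 kcal/mol apart, inside the margin.

How often such an estimate holds was counted on some computed cases of the class; for further cases it may hold less often.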